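On the left of `C[Si](C)(C)[C@@H:6]1[C:2](=O)[CH:3]=[C:9]1C(F)(F)F>>C[Si](C)(C)/[CH:6]=[C:9](\C(F)(F)F)[CH:3]=[C:2]=O` a trimethylsilyl group stands on C6 and a trifluoromethyl group on C9, two neighbouring atoms of the ring. That ring has four members, all of them carbon. C6 also bears one hydrogen and is the one saturated carbon of the ring. Its other ring neighbour is C2, the carbonyl carbon, which carries the oxygen. C3 bears one hydrogen and completes the ring, joined to C2 by a single bond and to C9 by the double bond. Going round, the ring bonds are C2-C6, C2-C3, C3-C9 and C9-C6. On the right of the arrow the ring is gone, and an open chain runs from C6 through C9 and C3 to C2, with the oxygen at its end. The trimethylsilyl group is still on C6 and the trifluoromethyl group still on C9.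

Reading the two sides against each other gives the bond changes. C2-C6 breaks. C2-C3 rises to a double bond, and C2 then carries two double bonds, one to C3 and one to the oxygen. C9-C6 rises to a double bond, and C3-C9 drops to a single bond. The step drawn here, read from left to right, is an electrocyclic ring opening of a cyclobutenone to a vinylketene.

For the energies, what follows is electronic energy at B3LYP-D3(BJ)/def2-SVP in the gas phase wherever nothing else is named, with each barrier counted from the minimum at the reactant end of the path. For the bonds, by bond order is meant the Wiberg bond order in the IAO basis. Where on the path does the transition state lie? How long is C2-C6 there, and what is its bond order? How high is the barrier, and how do the two ends of the path compare in energy?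

The bond to watch along the path is C2-C6, the one that breaks. Its two atoms are the carbonyl carbon and the carbon with the trimethylsilyl group. 1% into the stretch of the path in which the bonds change, the electronic energy at B3LYP-D3(BJ)/def2-SVP in the gas phase stands at 10.0 kcal/mol above the minimum at the reactant end of the path; C2-C6 is 1.65 Å long (bond order 0.87).

How many stages does the path have, and where is its summit? The path has a single stage, and the transition state lies at 58% of the stretch of the path in which the bonds change. Judged by how far the bond changes have come, the transition state is central. The breaking bond gives a measure of its own: C2-C6 reaches half of its change at 54% of the stretch of the path in which the bonds change. At the saddle point the carbonyl carbon and its former ring neighbour are the atoms to read once again. 58% into the stretch of the path in which the bonds change, the electronic energy at B3LYP-D3(BJ)/def2-SVP in the gas phase stands at 25.5 kcal/mol above the minimum at the reactant end of the path; C2-C6 is 2.12 Å long (bond order 0.43). At 58% of that stretch the path is not yet at its end: the energy there lies 28.0 kcal/mol above the minimum at the product end of the path. The calculation finds a reaction energy of -2.5 kcal/mol in electronic energy between the minima at the two ends of the path at B3LYP-D3(BJ)/def2-SVP in the gas phase.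

How high is the barrier of this ring opening? Computed for the step are a barrier in electronic energy above the minimum at the reactant end of the path at B3LYP-D3(BJ)/def2-SVP in the gas phase that comes to 25.5 kcal/mol and a barrier in electronic energy above the minimum at the reactant end of the path at ωB97M-V/def2-TZVP//B3LYP-D3(BJ)/def2-SVP in the gas phase that comes to 28.9 kcal/mol.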